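`c1ccc(-[n:7]2[n:8][n:1][c:2](-c3cccnc3)[n:5]2)cc1`

Question: which bonds change in the step below, and what barrier does the calculation give for it?

As drawn, a phenyl group sits on N7 and a pyridine ring sits on C2, and these two atoms belong to one five-membered ring, `c1ccc(-[n:7]2[n:8][n:1][c:2](-c3cccnc3)[n:5]2)cc1`. The reaction reads `c1ccc(-[n:7]2[n:8][n:1][c:2](-c3cccnc3)[n:5]2)cc1>>c1ccc([N-:7][N+:5]#[C:2]c2cccnc2)cc1.[N:8]#[N:1]`. The step drawn here, read from left to right, is a loss of dinitrogen from a 2,5-disubstituted tetrazole to a nitrile imine.

The reactant holds two six-membered rings, the phenyl and the pyridine, each joined by a single bond to the tetrazole ring. Going round the tetrazole ring, the atoms run N7, N8, N1, C2, N5 and back to N7: four nitrogens and one carbon. N7 is the only ring nitrogen that carries a substituent; N8, N1 and N5 carry none. C2 carries the pyridine ring, joined through a carbon that is separated from the pyridine nitrogen by one further carbon. N7 is bonded to both N8 and N5, and C2 to both N1 and N5, so N5 stands between the two substituted atoms, while N8 and N1 are bonded to each other. Two bonds break: N7-N8 and C2-N1. These two breaks release the N8 and N1 pair as dinitrogen, `[N:8]#[N:1]`, in which N8-N1 is a triple bond. What remains is the open chain `[C:2](#[N+:5][N-:7]c1ccccc1)c1cccnc1`: C2 now bears the pyridine ring and a triple bond to N5, N5 carries a formal positive charge, and N7 bears the phenyl group and a formal negative charge.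

Counted from the reactant at its lowest located minimum: electronic energies, gas phase, geometries from B3LYP-D3(BJ)/def2-SVP throughout. At B3LYP-D3(BJ)/def2-SVP this step's barrier is 38.7 kcal/mol, at B3LYP-D3(BJ)/def2-TZVP 35.3 kcal/mol: a move by -3.4 kcal/mol. The 125 steps of its class computed alike show -3.5 kcal/mol in the median for that change, eight of ten between -3.8 kcal/mol and -3.2 kcal/mol: this step lies inside that span. A next step of this class computed alike: its barrier at B3LYP-D3(BJ)/def2-SVP plus the class's median, give or take 0.3 kcal/mol, is what to expect at B3LYP-D3(BJ)/def2-TZVP: it held in eight of ten or more of these steps. For this step the sum is 35.2 kcal/mol and the barrier at B3LYP-D3(BJ)/def2-TZVP 35.3 kcal/mol: 0.1 kcal/mol apart, within the allowance.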